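On the left of `CCC(=O)c1cccc([C:7]#[N+:9][S-:6])c1.[CH:8]#[CH:2]>>CCC(=O)c1cccc(-[c:7]2[n:9][s:6][cH:2][cH:8]2)c1`, C7 bears a benzene ring, and a ketone group with an ethyl group on its carbonyl carbon stands meta to C7 on that ring. C7 is joined to N9, which carries a formal positive charge, and N9 is joined to the terminal S6, which carries a formal negative charge. The partner offers C8 and C2, each with one hydrogen and no other group. Two bonds form, C7-C8 and S6-C2. The product carries a five-membered ring with nitrogen and sulfur as neighbours, and the benzene ring with its ketone group stays attached to it.

As drawn, from left to right, this step is a 1,3-dipolar cycloaddition of a nitrile sulfide to an alkyne.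

The saddle point and the minima on both sides were optimised at B3LYP-D3(BJ)/def2-SVP in gas phase. Every other level in this discussion is a single point on those structures. How high is the barrier at each level, what does each change of level do to it, and what reaction energy comes with it? Throughout, energies are given in electronic energy at B3LYP-D3(BJ)/def2-SVP in the gas phase, unless something else is named, and a barrier is counted from the separated molecules.

The shifts come first, and two of the levels share a functional and differ in basis set. For the first of this pair, in electronic energy in the gas phase, the change from B3LYP-D3(BJ)/def2-SVP to M06-2X/6-311+G(d,p)//B3LYP-D3(BJ)/def2-SVP raises the barrier, counted from the separated molecules, by 4.7 kcal/mol. For the second, in electronic energy in the gas phase, the change from B3LYP-D3(BJ)/def2-SVP to M06-2X/def2-TZVP//B3LYP-D3(BJ)/def2-SVP raises the barrier, counted from the separated molecules, by 5.4 kcal/mol. Keeping the basis set of the optimisation and changing the functional, in electronic energy in the gas phase, the change from B3LYP-D3(BJ)/def2-SVP to PBE0-D3(BJ)/def2-SVP//B3LYP-D3(BJ)/def2-SVP moves the barrier, counted from the separated molecules, by 0.4 kcal/mol, which counts as about the same. Two further functionals remain. With the first of them, in electronic energy in the gas phase, the change from B3LYP-D3(BJ)/def2-SVP to ωB97M-V/def2-TZVP//B3LYP-D3(BJ)/def2-SVP raises the barrier, counted from the separated molecules, by 3.7 kcal/mol. With the second, in electronic energy in the gas phase, the change from B3LYP-D3(BJ)/def2-SVP to ωB97X-D/6-311+G(d,p)//B3LYP-D3(BJ)/def2-SVP raises the barrier, counted from the separated molecules, by 4.7 kcal/mol.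

Now the barriers themselves, beginning with the geometry's own level and keeping the order of the shifts. With the saddle point and the minima on both sides kept as optimised at B3LYP-D3(BJ)/def2-SVP, the barrier in electronic energy above the separated molecules in the gas phase comes to 7.6 kcal/mol at B3LYP-D3(BJ)/def2-SVP, 12.3 kcal/mol at M06-2X/6-311+G(d,p), 13.0 kcal/mol at M06-2X/def2-TZVP, 7.2 kcal/mol at PBE0-D3(BJ)/def2-SVP, 11.4 kcal/mol at ωB97M-V/def2-TZVP and 12.3 kcal/mol at ωB97X-D/6-311+G(d,p).

The reaction energy is the remaining question. For the geometry's own level, the calculation gives a reaction energy of -83.8 kcal/mol in electronic energy between the separate, relaxed molecules of the two sides at B3LYP-D3(BJ)/def2-SVP in the gas phase. The pair that shares a functional brings a reaction energy of -81.8 kcal/mol in electronic energy between the separate, relaxed molecules of the two sides at M06-2X/6-311+G(d,p)//B3LYP-D3(BJ)/def2-SVP in the gas phase and a reaction energy of -83.6 kcal/mol in electronic energy between the separate, relaxed molecules of the two sides at M06-2X/def2-TZVP//B3LYP-D3(BJ)/def2-SVP in the gas phase. The single point on the basis set of the optimisation yields a reaction energy of -94.7 kcal/mol in electronic energy between the separate, relaxed molecules of the two sides at PBE0-D3(BJ)/def2-SVP//B3LYP-D3(BJ)/def2-SVP in the gas phase. The two remaining functionals bring a reaction energy of -89.6 kcal/mol in electronic energy between the separate, relaxed molecules of the two sides at ωB97M-V/def2-TZVP//B3LYP-D3(BJ)/def2-SVP in the gas phase and a reaction energy of -85.3 kcal/mol in electronic energy between the separate, relaxed molecules of the two sides at ωB97X-D/6-311+G(d,p)//B3LYP-D3(BJ)/def2-SVP in the gas phase.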